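`O=[S@:6]1[CH2:5][CH:9]=[CH:8][C@@H:4](c2ccc(F)cc2)[O:1]1`

Two bonds have to break, C5-S6 and C4-O1, in the reaction as drawn: `O=[S@:6]1[CH2:5][CH:9]=[CH:8][C@@H:4](c2ccc(F)cc2)[O:1]1>>O=[S:6]=[O:1].Fc1ccc(/[CH:4]=[CH:8]\[CH:9]=[CH2:5])cc1`. The step drawn here, read from left to right, is a retro-hetero-Diels-Alder loss of sulfur dioxide from a sultine to a diene. The sultine on the left is a six-membered ring of S6, C5, C9, C8, C4 and O1. S6 is a stereocentre that carries an exocyclic oxygen by a double bond, the ring oxygen O1 and the methylene carbon C5. C4 is a second stereocentre, bearing one hydrogen, a para-fluorophenyl group, O1 and C8. The ring's one carbon-carbon double bond joins C8 and C9. On the right stand two separate molecules. One is sulfur dioxide, in which S6 holds O1 and the other oxygen, each by a double bond. The other is an open-chain diene, its four-carbon chain running C4, C8, C9, C5, with the para-fluorophenyl group on C4 and a terminal methylene at C5. No pair of atoms unbonded on the left is bonded on the right. C5-C9 rises to a double bond, and so does C8-C4, where the aryl group and C9 stand cis. O1-S6 rises to a double bond as well, and C9-C8 drops to a single bond. Electronic energies in the gas phase are used throughout; reaction energies are differences between the separate, relaxed molecules of the two sides; the two levels differ in how the energy is computed, not in the structures: the geometries are those of B3LYP-D3(BJ)/def2-SVP. From B3LYP-D3(BJ)/def2-SVP to B3LYP-D3(BJ)/def2-TZVP this step's reaction energy goes from 13.2 kcal/mol to 2.3 kcal/mol: a shift of -10.9 kcal/mol. Among the 326 steps counted for this class, the shift has its median at -10.8 kcal/mol; -11.6 kcal/mol to -10.1 kcal/mol holds eight of ten; among those counted, this step lies inside that span. For a further step of this class, take 10.8 kcal/mol off its reaction energy at B3LYP-D3(BJ)/def2-SVP to estimate the one at B3LYP-D3(BJ)/def2-TZVP; 0.8 kcal/mol is the margin (how far that span reaches from its median); the margin tells how well the one level can stand in for the other in this class, not how accurate either is. Applied to this step, the rule turns 13.2 kcal/mol into 2.4 kcal/mol (less 10.8 kcal/mol); at B3LYP-D3(BJ)/def2-TZVP the calculation gives 2.3 kcal/mol, a gap of 0.1 kcal/mol, inside the margin.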